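`C/[N:1]=[CH:2]/[CH:3]=[CH:9]\[O:5][C:8](=O)c1ccc([N+](=O)[O-])cc1>>C[N:1](/[CH:2]=[CH:3]\[CH:9]=[O:5])[C:8](=O)c1ccc([N+](=O)[O-])cc1`

`COc1cccc([C:8](=O)[O:5]/[CH:9]=[CH:3]\[CH:2]=[N:1]\C)c1>>COc1cccc([C:8](=O)[N:1](C)/[CH:2]=[CH:3]\[CH:9]=[O:5])c1`

One class holds both reactions shown: taken from left to right as drawn, either one is a 1,5-shift of an acyl group from oxygen to nitrogen.

One thing differs between the two structures: the aryl group on C8. The 4-nitrophenyl member has a benzene ring with a nitro group para to C8, and the 3-methoxyphenyl member has a benzene ring with a methoxy group meta to C8.

Left-hand side, for both members: an open chain runs from the imine nitrogen N1, which bears a methyl group, through C2, C3 and C9 to O5. O5 is the single-bonded oxygen of an ester, and C8 is the carbonyl carbon of that ester.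

Right-hand side, for both members: C8 is the carbonyl carbon of an amide at N1, and the chain ends in an aldehyde, with C9 as its carbon and O5 as its oxygen.

The new bond is N1-C8, which forms. The bond that is lost is O5-C8, which breaks. Along the chain, N1-C2 drops to a single bond, C2-C3 rises to a double bond, C3-C9 drops to a single bond and C9-O5 rises to a double bond.

On each side the aryl group sits directly on C8, an atom whose bonds change. The nitro or methoxy substituent is further off, out on the ring.

What is compared throughout is the electronic reaction energy in the gas phase; two reaction energies within 1.0 kcal/mol of each other are too close to call; otherwise the more negative one is named as the lower; both reaction energies are defined alike: the difference between the reactant and the product, each at its lowest located minimum, with the left-hand side subtracted; structures are not part of the comparison: reactants and products are those optimised at B3LYP-D3(BJ)/def2-SVP for both levels.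

At B3LYP/def2-SVP, -2.4 kcal/mol is computed as the reaction energy of the 4-nitrophenyl member, -3.9 kcal/mol as that of the 3-methoxyphenyl member; the two differ by 1.5 kcal/mol, with the 3-methoxyphenyl member the lower.

The 4-nitrophenyl member's reaction energy at B3LYP-D3(BJ)/def2-SVP amounts to -6.3 kcal/mol, the 3-methoxyphenyl member's to -5.7 kcal/mol; neither is named as the lower, since 0.6 kcal/mol is too close to call.

The difference, the 3-methoxyphenyl member's reaction energy less the 4-nitrophenyl member's, is itself a reaction energy: that of a formal exchange, the 3-methoxyphenyl member's reaction run forwards and the 4-nitrophenyl member's run backwards.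

As the level changes, the 4-nitrophenyl member's reaction energy shifts by -3.9 kcal/mol, the 3-methoxyphenyl member's by -1.8 kcal/mol; the difference reads -1.5 kcal/mol at B3LYP/def2-SVP and +0.6 kcal/mol at B3LYP-D3(BJ)/def2-SVP and so changes by 2.1 kcal/mol.

Within the class (170 counted pairs from 149 reactions), a reaction energy shifts by 2.9 kcal/mol in the median, a difference by 0.6 kcal/mol (sizes only); eight in ten differences change by 2.2 kcal/mol at most; for the 112 pairs that can be ranked at B3LYP/def2-SVP, the ranking at B3LYP-D3(BJ)/def2-SVP is the same in 101, reversed in none and too close to call in 11; this pair is part of that count.

Given a further pair from this class, the difference at B3LYP-D3(BJ)/def2-SVP can be put equal to the one at B3LYP/def2-SVP, a rule that is off by 2.2 kcal/mol or less eight times out of ten; in 101 of the 112 ranked pairs the lower member stays the same; for a single reaction energy the median shift is 2.9 kcal/mol, two times the difference's 0.6 kcal/mol or more; the 2.2 kcal/mol reflects how the differences scatter, not how accurate either level is.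

In this pair the difference changes by 2.1 kcal/mol, within the rule's 2.2 kcal/mol; and a ranking is possible at B3LYP/def2-SVP (the 3-methoxyphenyl member lower) but not at B3LYP-D3(BJ)/def2-SVP.

How often such an estimate holds was counted on some computed cases of the class; for further cases it may hold less often.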